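The step `C=C[N:5]=[N+:2]=[N-:9].c1cncc(C[C:4]#[CH:6])c1>>C=C[n:5]1[n:2][n:9][cH:6][c:4]1Cc1cccnc1` has to make two bonds, N5-C4 and N9-C6, and it breaks none. The azide is a chain of three nitrogen atoms: N5 carries the vinyl group, N2 stands in the middle with a formal positive charge, and N9 at the free end has a formal negative charge. The alkyne has its triple bond between C4 and C6. C6 is the terminal carbon and carries a hydrogen, while C4 carries the methylene group that links it to the pyridine ring. The two new bonds join the ends of the nitrogen chain to the ends of the triple bond. In the product as drawn, N5 is bonded to C4 and N9 to C6, which places the carbon with the methylene group next to the nitrogen with the vinyl group. The drawn product holds a five-membered ring of three nitrogen atoms and two carbon atoms. N2-N9 and C4-C6 are both drawn as bonds of that ring, and C6 still carries its hydrogen. The vinyl group and the pyridine ring stand outside the drawn bond changes.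

As drawn, from left to right, this step is a 1,3-dipolar cycloaddition of an azide to an alkyne.

In what comes, barriers are counted from the complex of the two partners; unless something else is named they are given in electronic energy, in the gas phase, at B3LYP-D3(BJ)/def2-SVP. Likewise, by bond order is meant the Wiberg bond order in the IAO basis, by charge the IAO charge. The path has a single stage.

The atoms to look at along the path are N5 with C4 and N9 with C6. At 24% of the stretch of the path in which the bonds change the electronic energy at B3LYP-D3(BJ)/def2-SVP in the gas phase is 18.6 kcal/mol above the complex of the two partners, with N5-C4 at 2.30 Å (bond order 0.19), N9-C6 at 2.18 Å (0.26).

Where does the transition state lie? The transition state is reached at 30% of the stretch of the path in which the bonds change. How far have the bond changes come at that point? Judged by how far the bond changes have come at the transition state, 23% on average (under 40% early, over 60% late), the transition state is early; the per cent of the stretch says where it lies on the way, which is another measure. How high is the barrier? The climb comes out as a 19.1 kcal/mol barrier in electronic energy above the complex of the two partners at B3LYP-D3(BJ)/def2-SVP in the gas phase. Beside it stands a 24.3 kcal/mol barrier in electronic energy above the complex of the two partners at ωB97M-V/def2-TZVP//B3LYP-D3(BJ)/def2-SVP in the gas phase.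

Beyond the transition state, the bonds to look at are again N5-C4 and N9-C6. At 74% of the stretch of the path in which the bonds change the electronic energy at B3LYP-D3(BJ)/def2-SVP in the gas phase is 17.9 kcal/mol below the complex of the two partners, with N5-C4 at 1.82 Å (bond order 0.82), N9-C6 at 1.53 Å (1.06). At 74% of that stretch the path is not yet at its end: the energy there lies 47.7 kcal/mol above the minimum at the product end of the path. The calculation gives a reaction energy in electronic energy between the minima at the two ends of the path at B3LYP-D3(BJ)/def2-SVP in the gas phase that comes to -65.6 kcal/mol.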